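What bonds does the step `FC(F)(F)O[c:5]1nc[cH:7][n:1][n:3]1.O=[N+]([O-])c1cccc([C:9]#[CH:4])c1>>O=[N+]([O-])c1cccc(-[c:9]2[c:5](OC(F)(F)F)nc[cH:7][cH:4]2)c1.[N:1]#[N:3]` make and break, and what barrier does it carry? C5-C9 and C7-C4 have to form, and C5-N3 and N1-C7 have to break. The step drawn here, read from left to right, is a Diels-Alder reaction of a triazine or pyridazine with an alkyne in which dinitrogen leaves in the same kinetic step. From the saddle point the path followed at this level leads down to the aromatic ring and dinitrogen and passes the bicyclic adduct's geometry without stopping at a minimum.

The triazine `FC(F)(F)O[c:5]1nc[cH:7][n:1][n:3]1` is a six-membered ring of three nitrogen and three carbon atoms: going round from C5 one meets N3, N1, C7, an unlabelled ring carbon and an unlabelled ring nitrogen, which closes back on C5. C5 and C7 stand opposite each other across this ring, and N3 and N1 are neighbours between them. C5 bears a trifluoromethoxy group through its oxygen, and C7 bears a hydrogen. The alkyne `[CH:4]#[C:9]c1cccc([N+](=O)[O-])c1` is terminal: C9 and C4 share the triple bond, C4 bears a hydrogen, and C9 bears a benzene ring with a nitro group in the meta position. N3 and N1 depart as `[N:1]#[N:3]`, in which N3-N1 is a triple bond. What is new in `O=[N+]([O-])c1cccc(-[c:9]2[cH:4][cH:7]cn[c:5]2OC(F)(F)F)c1` is a pyridine ring, where C9 and C4 stand in the places of N3 and N1 and C9-C4 is a ring bond. In it C5 bears the trifluoromethoxy group and lies between the ring nitrogen and C9, C9 bears the nitrophenyl group, and C4 and C7 each bear a hydrogen.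

The geometries come from B3LYP-D3(BJ)/def2-SVP; the barriers, electronic energies in the gas phase, count from the separated molecules. 24.6 kcal/mol at M06-2X/def2-TZVP, 23.7 kcal/mol at ωB97M-V/def2-TZVP: this step's barrier moves by -0.9 kcal/mol between the two. In its class the 296 steps computed alike have a median move of -0.5 kcal/mol; the middle eight tenths reach from -1.0 kcal/mol to -0.1 kcal/mol: this step lies inside that span. A small median move, -0.5 kcal/mol: the allowance is what to mind; for a next step of this class computed alike, add the class's median to its barrier at M06-2X/def2-TZVP and allow 0.5 kcal/mol either way for the barrier at ωB97M-V/def2-TZVP: it held in eight of ten or more of these steps. Left as they are, this step's two barriers are 0.9 kcal/mol apart; the sum with the median, 24.1 kcal/mol, is 0.4 kcal/mol off, within the allowance. None of the 296 steps counted is this step.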